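Which bonds have to be made and broken, and between which labelled atoms, in the step `COC[C:6](COC)=[S+:7][O-:3].C[C:4]#[C:2]Br>>COC[C:6]1(COC)[S:7][O:3][C:4](C)=[C:2]1Br`?

As drawn, from left to right, this step is a 1,3-dipolar cycloaddition of a sulfine (a thiocarbonyl oxide) to an alkyne.

Two bonds have to be made: C6-C2 and O3-C4. No bond breaks outright as drawn. C6-S7 drops to a single bond, and C2-C4 drops to a double bond. S7 and O3 are joined by a single line on both sides of the arrow.

One reactant is a chain of three atoms, C6, S7 and O3. C6 is doubly bonded to S7, which carries a formal positive charge, and O3, bonded to S7 alone, carries a formal negative charge. Besides S7, C6 bears two identical methoxymethyl groups, each attached through its methylene carbon, and it has no hydrogen.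

The other reactant has a triple bond between C2 and C4. C4 bears a methyl group and C2 a bromine atom, so the two ends of the triple bond differ. The new bonds pair C6 with the bromine-bearing C2, and O3 with the methyl-bearing C4. The two ends of the three-atom chain take up the two alkyne carbons, and S7 gains no new partner. At the saddle point the reacting atoms form a ring of five atoms.

The product has a five-membered ring of C6, S7, O3, C4 and C2, and it carries no formal charges. C6 now bears S7, C2 and the two methoxymethyl groups. C2 keeps its bromine, and C4 bears O3 and its methyl group.

Gas phase, electronic energies, barriers from the separated molecules; the geometries come from B3LYP-D3(BJ)/def2-SVP.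

This step's barrier is 19.9 kcal/mol at B3LYP/def2-SVP and 7.8 kcal/mol at B3LYP-D3(BJ)/def2-SVP: it moves by -12.1 kcal/mol.

Its class, 511 steps computed alike, has a median of -8.9 kcal/mol for that change, with eight of ten from -10.6 kcal/mol to -6.8 kcal/mol: this step lies under the lower end of that span.

The barrier at B3LYP/def2-SVP with the class's median added came within 2.1 kcal/mol of the barrier at B3LYP-D3(BJ)/def2-SVP in eight of ten or more of these steps: allow for as much on a next step of the class.

For this step the sum is 11.0 kcal/mol and the barrier at B3LYP-D3(BJ)/def2-SVP 7.8 kcal/mol: 3.2 kcal/mol apart, outside the allowance. A basis as small as def2-SVP describes oxidised sulfur poorly. With the geometries unchanged, a better level, ωB97M-V/def2-TZVP, gives this step a barrier of 18.5 kcal/mol.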